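Which bonds change in `N#Cc1cccc(/[C:9]([CH:2]=[CH2:6])=[CH:5]/[CH:3]=[C:4]=O)c1>>N#Cc1cccc([C:9]2=[CH:2][CH2:6][C:4](=O)[CH:3]=[CH:5]2)c1`, how high is the barrier of this step, and where does that barrier stand among steps of its class?

The reacting atoms are the two ends of one open chain. C4 is the carbonyl carbon of a ketene: it carries the oxygen by a double bond, is doubly bonded to C3 on its other side, and bears no hydrogen. C6 is the terminal methylene of a vinyl group, joined by a double bond to C2. Between these ends the chain runs C6, C2, C9, C5, C3, C4. C2, C3 and C5 each bear one hydrogen, and C9 bears a phenyl ring with a cyano group meta to C9. Across the double bond C5-C9 the vinyl group and C3 stand cis as drawn.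

The step drawn here, read from left to right, is a six-electron ring closure of a dienylketene to a cyclohexa-2,4-dienone.

The new bond is C4-C6, which forms between the ketene carbon and the methylene end. Along the chain, C2-C6 drops to a single bond, C9-C2 rises to a double bond, C5-C9 drops to a single bond, C3-C5 rises to a double bond, and C4-C3 drops to a single bond. The new ring has six carbons. In it C4 is a ketone carbon, C6 is a methylene between C2 and C4, and C9 is an alkene carbon bearing the aryl ring.

On geometries from B3LYP-D3(BJ)/def2-SVP throughout: electronic energies in the gas phase, with barriers from the minimum at the reactant end of the path. From B3LYP-D3(BJ)/def2-SVP to B3LYP-D3(BJ)/def2-TZVP this step's barrier goes from 7.0 kcal/mol to 8.0 kcal/mol: by +1.0 kcal/mol. For that change the class's median is +1.0 kcal/mol over 62 steps computed alike; eight of ten lie between +0.8 kcal/mol and +1.2 kcal/mol; this step lies inside that span. With the median of the class added, the barrier at B3LYP-D3(BJ)/def2-SVP met the one at B3LYP-D3(BJ)/def2-TZVP within 0.2 kcal/mol in eight of ten or more of the counted steps; the same sum and allowance serve for a next step computed alike. On this step itself the barrier at B3LYP-D3(BJ)/def2-SVP lies 1.0 kcal/mol from the one at B3LYP-D3(BJ)/def2-TZVP; the median added brings it to 8.0 kcal/mol, 0.0 kcal/mol away: within the allowance. The 62 steps counted include this step.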